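Which bonds does this step change, and what can I carry over to a further step of its class?

Start with the groups at the reacting atoms, as the drawing has them: `C=CC[N+:6](=[CH2:9])[O-:4].N#CC[CH:3]=[CH2:1]>>C=CC[N:6]1[CH2:9][C@H:3](CC#N)[CH2:1][O:4]1`. The step drawn here, read from left to right, is a 1,3-dipolar cycloaddition of a nitrone to an alkene.

Two molecules stand on the left. In the nitrone, N6 carries the positive formal charge and an allyl group, and it is double-bonded to C9, a methylene carbon with two hydrogens. O4, singly bonded to N6, carries the negative formal charge. The second molecule is a terminal alkene: C1 is its methylene end, and C3 bears one hydrogen and a cyanomethyl group, which ends in the cyano group.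

One molecule stands on the right, a five-membered ring whose atoms run N6, C9, C3, C1, O4. Two bonds are new. C9-C3 forms between the methylene carbon of the nitrone and the substituted alkene carbon, and O4-C1 forms between the oxygen and the methylene end of the alkene. C9-N6 drops to a single bond, and C3-C1 drops to a single bond. Neither formal charge remains on the product side. C3 is a stereocentre in the product, drawn with one configuration, and it carries the cyanomethyl group on the ring.

By reaction energy is meant the difference between the separate, relaxed molecules of the two sides; the energies are electronic, in the gas phase; both levels are run on one set of geometries, from B3LYP-D3(BJ)/def2-SVP. From M06-2X/def2-TZVP to ωB97M-V/def2-TZVP this step's reaction energy goes from -33.0 kcal/mol to -34.0 kcal/mol; that is a shift of -1.0 kcal/mol. Within the class, over 482 counted steps, shifts run from -2.5 kcal/mol to -0.8 kcal/mol in eight cases of ten, with a median of -1.6 kcal/mol; this step is among those counted and lies inside that span. With a further step of this class in hand, its reaction energy at M06-2X/def2-TZVP less 1.6 kcal/mol stands for the one at ωB97M-V/def2-TZVP, with a margin of 0.9 kcal/mol, as far as that span reaches from the median; what the margin covers is the shift's spread among the counted steps, not the error of either level. This step by the rule: -33.0 kcal/mol less 1.6 kcal/mol comes to -34.6 kcal/mol; at ωB97M-V/def2-TZVP the calculation gives -34.0 kcal/mol, a gap of 0.6 kcal/mol, inside the margin.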